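`C[C:10]([CH3:9])=[CH:1][N-:8][N+:4]#[C:3]c1ccc(C#N)cc1`

Bonds to track, H9-C9 and H9-C3, in this step: `C[C:10]([CH3:9])=[CH:1][N-:8][N+:4]#[C:3]c1ccc(C#N)cc1>>C[C:10](=[CH2:9])/[CH:1]=[N:8]\[N:4]=[CH:3]\c1ccc(C#N)cc1`. H9-C9 breaks and H9-C3 forms, so H9 leaves C9 and ends up on C3.

Read the left side along its chain. C10 carries two methyl groups, one of them built on C9, and is double-bonded to C1; C1 is joined to N8, N8 to N4, and N4 is triple-bonded to C3, which bears the ring with the cyano group. N8 has a formal minus charge and N4 a formal plus charge. On the right side neither charge remains, and the chain is drawn anew along its length: C9-C10 rises to a double bond, C1-N8 rises to a double bond, C10-C1 drops to a single bond, and N4-C3 is drawn double where it was triple.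

The step drawn here, read from left to right, is a [1,6] shift of hydrogen from a methyl group, cis to the dipole on the far carbon of the vinyl group, to the nitrile carbon of an N-vinyl nitrile imine, giving an azine. This shift is one of two rival steps of this nitrile imine, and this calculation does not show it to beat the other, ring closure to a 4H-pyrazole.

What I want to pin down for this saddle point: how high is it, counted from where, and how far does the figure move when the energy method is swapped on the same geometries?

Unless the sentence names something else, read every energy as electronic energy at ωB97M-V/def2-TZVP on geometries from B3LYP-D3(BJ)/def2-SVP in the gas phase and every barrier as measured from the reactant at its lowest located minimum. For this step the calculation gives a 25.8 kcal/mol barrier above the reactant at its lowest located minimum, in electronic energy at ωB97M-V/def2-TZVP//B3LYP-D3(BJ)/def2-SVP in the gas phase.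

Now the starting point of the count. This reactant offers two: its lowest minimum, and the minimum at the reactant end of the path. The same saddle point also carries a 22.1 kcal/mol barrier above the minimum at the reactant end of the path, in electronic energy at ωB97M-V/def2-TZVP//B3LYP-D3(BJ)/def2-SVP in the gas phase. Keep both in these notes, each tagged with its zero.

Now the level of theory. The geometries stay put and the energy evaluation changes, so what does each level give? With the saddle point and the minima on both sides kept as optimised at B3LYP-D3(BJ)/def2-SVP, the barrier in electronic energy above the reactant at its lowest located minimum in the gas phase comes to 26.1 kcal/mol at B3LYP-D3(BJ)/def2-SVP, 24.7 kcal/mol at B3LYP-D3(BJ)/6-31G(d), 27.6 kcal/mol at M06-2X/6-31G(d), 24.9 kcal/mol at ωB97X-D/6-311+G(d,p) and 25.8 kcal/mol at ωB97M-V/def2-TZVP.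

Take the shifts in turn, all for the same saddle point. With B3LYP-D3(BJ)/def2-SVP as the reference, B3LYP-D3(BJ)/6-31G(d)//B3LYP-D3(BJ)/def2-SVP gives a barrier, counted from the reactant at its lowest located minimum, that is 1.4 kcal/mol lower, in electronic energy in the gas phase. Next, with B3LYP-D3(BJ)/def2-SVP as the reference, M06-2X/6-31G(d)//B3LYP-D3(BJ)/def2-SVP gives a barrier, counted from the reactant at its lowest located minimum, that is 1.5 kcal/mol higher, in electronic energy in the gas phase. And last, with B3LYP-D3(BJ)/def2-SVP as the reference, ωB97X-D/6-311+G(d,p)//B3LYP-D3(BJ)/def2-SVP gives a barrier, counted from the reactant at its lowest located minimum, that is 1.2 kcal/mol lower, in electronic energy in the gas phase.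

Where does the step lead? The former H9 is bonded to C3 in the product, and the azine on the right carries no formal charges.

The path closes with a -23.5 kcal/mol reaction energy between the minima at the two ends of the path, in electronic energy at B3LYP-D3(BJ)/def2-SVP in the gas phase.

The step ends with a -30.7 kcal/mol reaction energy between the minima at the two ends of the path, in electronic energy at ωB97M-V/def2-TZVP//B3LYP-D3(BJ)/def2-SVP in the gas phase.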